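The 3-fluorophenyl member: `C[C:6](=O)[O:5]/[C:8](C)=[N:7]/c1cccc(F)c1>>C[C:6](=O)[N:7](c1cccc(F)c1)[C:8](C)=[O:5]`. The methoxymethyl member: `COC/[N:7]=[C:8](\C)[O:5][C:6](C)=O>>COC[N:7]([C:8](C)=[O:5])[C:6](C)=O`. The two reactions drawn here belong to one class: read from left to right, each is a Mumm rearrangement.

The single change between the two structures is the group on N7: a 3-fluorophenyl ring, joined through a ring carbon, in the 3-fluorophenyl member, and a methoxymethyl group, joined through its methylene carbon, in the methoxymethyl member. The fluorine stands meta to that ring carbon, and the ether oxygen of the methoxymethyl group lies one carbon away from N7. The rest of the reactant is common to both. N7 is doubly bonded to C8, C8 carries a methyl group and O5, and O5 is singly bonded to C6, the carbonyl carbon of an acetyl group. In both reactions N7-C6 forms and O5-C6 breaks, so the acetyl group passes from O5 to N7, the two atoms bonded to C8. In the same step C8-O5 rises to a double bond and C8-N7 drops to a single bond. The varied group therefore sits directly on an atom that gains a bond, and none of its own bonds changes. Each product is an imide: N7 bears two acetyl groups, one with C6 and one with C8, and keeps the group of its member.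

No lower barrier is named where the two lie within 1.0 kcal/mol; both kinds of energy are computed on one set of geometries, optimised at B3LYP-D3(BJ)/def2-SVP, with the harmonic frequencies from there; the barriers are given at B3LYP-D3(BJ)/def2-SVP, in the gas phase, all of them; a barrier means, for both members, the height above the reactant at its lowest located minimum; a free energy here means 298.15 K and an ideal gas at 1 atm for every molecule. In electronic energy the barrier is 17.8 kcal/mol for the 3-fluorophenyl member and 16.4 kcal/mol for the methoxymethyl member; the methoxymethyl member's is the lower by 1.4 kcal/mol. The 3-fluorophenyl member's barrier stands at 18.4 kcal/mol and the methoxymethyl member's at 17.1 kcal/mol in free energy; the methoxymethyl member's is the lower by 1.3 kcal/mol. With the change of the kind of energy the 3-fluorophenyl member's barrier moves by +0.6 kcal/mol and the methoxymethyl member's by +0.7 kcal/mol: the gap (the methoxymethyl member's barrier less the 3-fluorophenyl member's) goes from -1.4 kcal/mol to -1.3 kcal/mol and so moves by 0.1 kcal/mol. With 141 pairs of 117 reactions of this class counted, a gap moves by 0.3 kcal/mol in the median where a barrier moves by 0.3 kcal/mol (sizes alone), and by 0.6 kcal/mol or less in eight pairs of ten; among the 74 pairs with a called gap in electronic energy the order is the same in free energy for 69, the other way round for none and too close to call for 5; this pair is one of those counted. Should a further pair of this class come up, the gap in free energy is usually found within 0.6 kcal/mol of the gap in electronic energy; a barrier by itself moves by 0.3 kcal/mol in the median, no further than a gap (0.3 kcal/mol); these numbers are on the change of the kind of energy alone, not on how true the harmonic treatment is. This pair's gap moves by 0.1 kcal/mol, within the allowance of 0.6 kcal/mol; and the order stands: the lower barrier is the methoxymethyl member's in electronic energy and in free energy.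

How often such an estimate holds was counted on some computed cases of the class; for further cases it may hold less often.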